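The forecaster saw `C[C:1](=[CH2:6])[C:9](Cl)=[CH2:3].FC(F)C[CH:5]=[O:8]>>C[C:1]1=[C:9](Cl)[CH2:3][C@H:5](CC(F)F)[O:8][CH2:6]1` and thought that the polarity of the carbonyl would steer the whole step. The step drawn here, read from left to right, is a hetero-Diels-Alder reaction of a diene with a heterodienophile. Partner A is `[CH2:6]=[C:1](C)[C:9](=[CH2:3])Cl`, which bears C1, C3, C6 and C9, and partner B is `[O:8]=[CH:5]CC(F)F`, which bears C5 and O8. Reading the drawing: the methyl group stands on C1, the chlorine stands on C9, and the difluoroethyl chain stands on C5. C3 and C6 are the two methylene ends. Two bonds form, C3-C5 and C6-O8, and the product has a six-membered ring holding one oxygen. C9-C1 rises to a double bond, while C3-C9, C1-C6 and C5-O8 each drop to a single bond.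

Now the forecaster's line of thought, kept short. The forecaster reasoned that C5 would be the electrophilic end of the carbonyl and that the diene terminus C3 would attack it. The forecaster expected the fluorines on the chain to make C5 poorer in electrons and to help the carbon-carbon bond take the lead. The forecaster argued that oxygen would be a poor nucleophile toward a diene terminus, so C6-O8 should form from further away. The forecaster concluded that C6-O8 would be considerably longer than C3-C5 at the saddle point. For the height of the step, the forecaster judged that an aldehyde carbonyl would be a poor partner for a diene with no Lewis acid to activate it. The fluorines should offset that only partly, and the chlorine should give little help. With one bond in front and the other trailing, the forecaster pictured the transition state averaging out to a central position along the path.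

On to the calculation. The transition state is endo, with a ring of six reacting atoms, and it carries a single imaginary frequency of 545i cm-1. The optimised structure has C3-C5 at 2.02 Å at the transition state. The forecast of 2.05 Å for C3-C5 was 0.03 Å too long, which counts as a hit. On the oxygen side it has C6-O8 at 2.10 Å. The forecast of 2.45 Å for C6-O8 was 0.35 Å too long. For scale, compare C3-C5 at 1.53 Å at the product end of the path and C6-O8 at 1.41 Å.

Next, energies. Unless something else is named, barriers are counted from the separated molecules and given in electronic energy, in the gas phase, at ωB97M-V/def2-TZVP//B3LYP-D3(BJ)/def2-SVP. Start with the deformation of the two molecules: the electronic distortion energy of partner A at B3LYP-D3(BJ)/def2-SVP in the gas phase, 23.8 kcal/mol, is larger than that of partner B, 14.6 kcal/mol. The 23.8 kcal/mol of electronic energy to distort partner A, the 14.6 kcal/mol of electronic energy to distort partner B and the electronic interaction energy of -21.8 kcal/mol between them add up to the barrier of 16.6 kcal/mol in electronic energy above the separated molecules at B3LYP-D3(BJ)/def2-SVP in the gas phase. For the step as a whole, the calculation has a -32.9 kcal/mol reaction energy at ωB97M-V/def2-TZVP//B3LYP-D3(BJ)/def2-SVP in the gas phase, in electronic energy, between the separate, relaxed molecules of the two sides. Then the climb itself: the barrier in electronic energy above the separated molecules in the gas phase, always with the saddle point and the minima on both sides as optimised at B3LYP-D3(BJ)/def2-SVP, comes to 16.6 kcal/mol at B3LYP-D3(BJ)/def2-SVP, 19.7 kcal/mol at M06-2X/6-31G(d), 17.4 kcal/mol at PBE0-D3(BJ)/def2-TZVP, 23.5 kcal/mol at ωB97X-D/def2-TZVP and 22.6 kcal/mol at ωB97M-V/def2-TZVP. The blind forecast of 27.0 kcal/mol for the barrier in electronic energy above the separated molecules at ωB97M-V/def2-TZVP//B3LYP-D3(BJ)/def2-SVP in the gas phase was 4.4 kcal/mol too high.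

Last question: what the saddle point looks like electronically. Charges are IAO charges and bond orders are Wiberg bond orders in the IAO basis, at B3LYP-D3(BJ)/def2-SVP. The new bonds carry a bond order of 0.47 for C3-C5 at the transition state and a bond order of 0.31 for C6-O8. In the four-carbon chain the computed structure has a bond order of 1.33 for C9-C1, a bond order of 1.39 for C3-C9 and a bond order of 1.49 for C1-C6. The carbonyl shows a bond order of 1.45 for C5-O8. Between the partners, partner A has given up 0.22 e of charge at the transition state, and partner B has taken up 0.22 e of charge at the transition state. The oxygen starts with a charge of -0.38 e on O8 at the reactant end of the path and reaches a charge of -0.46 e on O8 at the transition state. Now the progress of each new bond: C3-C5 has made 48% of its change in bond order, and C6-O8 has made 32% of its change in bond order. The two forming bonds have made 40% of their change in bond order on average. The blind forecast that the transition state would be central does not hold: this is an early transition state.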